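A phenyl ring on the nitrile carbon of one molecule, a methyl group and a furan ring on the two alkyne carbons of the other: `c1ccc([C:1]#[N+:7][S-:6])cc1.C[C:8]#[C:2]c1ccoc1>>C[c:8]1[s:6][n:7][c:1](-c2ccccc2)[c:2]1-c1ccoc1`. The step drawn here, read from left to right, is a 1,3-dipolar cycloaddition of a nitrile sulfide to an alkyne.

The nitrile sulfide is `[S-:6][N+:7]#[C:1]c1ccccc1`. Its carbon C1 carries the phenyl ring and is drawn with a triple bond to N7; N7 has a formal plus charge, and S6, bonded to N7, has a formal minus charge. The alkyne is `C[C:8]#[C:2]c1ccoc1`. C8 carries the methyl group, and C2 carries the furan ring, attached through a ring carbon one atom removed from the ring oxygen. Neither alkyne carbon has a hydrogen. Two new bonds form. C1-C2 forms between the phenyl-bearing carbon of the nitrile sulfide and the furan-bearing carbon of the alkyne. S6-C8 forms between the sulfur and the methyl-bearing carbon. C1-N7 and C2-C8, both drawn triple on the left, are drawn as ring bonds on the right. The product `C[c:8]1[s:6][n:7][c:1](-c2ccccc2)[c:2]1-c1ccoc1` is an isothiazole with no formal charges. Its ring has five atoms, with sulfur and nitrogen side by side. Three of these atoms come from the nitrile sulfide and two from the alkyne. In that ring C8 has S6 as a neighbour, C1 has N7, and C2 stands between C1 and C8.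

Barriers are heights above the separated molecules; no structure was relaxed in a solvent model: each such model acts on the gas-phase geometries as they are; one level serves throughout, B3LYP-D3(BJ)/def2-SVP, and the energies are electronic. In the gas phase this step's barrier is 9.1 kcal/mol; in a conductor-like polarizable continuum model of acetonitrile it is 11.9 kcal/mol, and the shift is +2.8 kcal/mol. Looking at all 413 counted steps of this class, a median shift of +2.5 kcal/mol is found, and a span of +1.9 kcal/mol to +3.8 kcal/mol for eight of ten; this step, itself counted, lies within that span. With a further step of the class in view, the estimate of the barrier in the conductor-like model of acetonitrile is the value in the gas phase plus 2.5 kcal/mol, plus or minus 1.3 kcal/mol, the span's greatest distance from the median; the margin is on the shift alone, not on how true the continuum model is; the margin of this class is larger than half of its median shift (1.3 kcal/mol against 2.5 kcal/mol): in eight of ten counted steps the barrier shifts the same way, by +1.9 kcal/mol at one end and +3.8 kcal/mol at the other. Carried out on this step, the rule gives 9.1 kcal/mol plus 2.5 kcal/mol, that is 11.6 kcal/mol, beside 11.9 kcal/mol computed in the conductor-like model of acetonitrile, so that 0.3 kcal/mol lies between the two, inside the margin; the barrier in the gas phase, left as it is, lies 2.8 kcal/mol from the value computed in the conductor-like model of acetonitrile.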